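`c1(N2CCC(C[O:5][CH2:9][c:6]3[c:11]([n:4]oc3C3CC3)-[c:3]3[cH:10]ccc[c:1]3[Cl:8])(F)CC2)ccc2c(c1)n(C)cc2C(=O)O`

Start with the bond C11-C3, the link between an isoxazole ring and a benzene ring, in this molecule: `c1(N2CCC(C[O:5][CH2:9][c:6]3[c:11]([n:4]oc3C3CC3)-[c:3]3[cH:10]ccc[c:1]3[Cl:8])(F)CC2)ccc2c(c1)n(C)cc2C(=O)O`. What happens here is a biaryl-type turn through the plane. Around C11-C3, C1 bears a chlorine, C10 bears a hydrogen, C6 bears a methylene carbon and N4 is bare. A neural network potential named OrbMol v2 yielded both energies and geometries.

Back to the drawing for the rest of the picture. In the isoxazole, C11 sits between N4 and C6, and the ring oxygen lies on the far side, bonded to N4 and to the carbon with the cyclopropyl group. C6 carries C9, and C9 carries the ether oxygen O5, which leads through another methylene to a piperidine ring. The fluorine shares a ring carbon with that methylene, and the piperidine nitrogen is bonded to a methylated indole with a carboxylic acid. That whole arm hangs off the isoxazole beside the moving bond. H9 is one of the hydrogens on C9, and H10 is the hydrogen on C10. Picture the benzene ring spinning about its axis while the isoxazole holds still, with the groups on either side taking turns to sweep past each other.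

The drawing leaves plenty open. How far from a shared plane do the rings sit at each minimum? When they pass through it, which edge goes by which? Where are the tightest contacts on each edge? Does the angle at C11 open up to make room? Does the arm on C6 sit still or take part? How tall is the barrier, and does either end sit lower than the other?

Time to read the answers, beginning with the shape. The twist about C11-C3 moves from about 45° in the first minimum to 6° at the saddle point and to about 70° in the second minimum. The dihedral angle C6-C11-C3-C1 is -174° at the saddle point. At the saddle point C6 faces C10 and N4 faces C1. A second flat form, C6 beside C1, was left out.

Now the contacts along each edge of that passage. Where C6 passes C10, the nearest approach is H9···H10 at 2.02 Å. On the edge where N4 faces C1, the closest contact at the transition state is N4···Cl8 at 2.86 Å. Next, the ring angle. The angle C6-C11-C3 is 127° in the first minimum, 129° in the transition structure and 127° in the second minimum. Then the arm. The group joined through C9-C6 turns as well: the torsion O5-C9-C6-C11 measures 62° at the saddle.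

Energies come last. The scale is gas-phase electronic energy, from the starting minimum. Getting from the first minimum to the transition state costs a barrier of 4.1 kcal/mol. The path was followed from a single starting conformer. The end minus the start is 0.1 kcal/mol, too little to call one the lower. The potential aims to copy ωB97M-V with def2-TZVPD.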